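The two partners are `COC(=O)[N-:1][N+:9](C)=[CH2:4]` and `CO[C:2]#[C:5]C`. In the first, the anionic nitrogen N1 carries a methyl carbamate group, that is, a carbonyl carbon bearing a methoxy group. N1 is bonded to the cationic nitrogen N9. N9 bears a methyl group and is drawn with a double bond to the unsubstituted methylene carbon C4. In the second, the triple bond joins C2, which carries a methoxy group, and C5, which carries a methyl group. The product `COC(=O)[N:1]1[N:9](C)[CH2:4][C:2](OC)=[C:5]1C` is a five-membered ring made of two nitrogens and three carbons.

Reading the two drawings against each other gives the bookkeeping. C4-C2 forms, so the methylene end is joined to the methoxy-bearing carbon. N1-C5 forms, so the carbamate nitrogen is joined to the methyl-bearing carbon. C4-N9 drops to a single bond. C2-C5, drawn triple in the alkyne, is drawn double in the ring. The formal charges on N1 and N9 are gone in the product.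

The drawings leave several matters open. Where along the path does the transition state lie? How high is it? Do the two new bonds change together or one after the other? None of these can be read off a drawing, and each is taken up below where the path reaches it.

Two conventions are needed for what comes next. On energies, unless something else is named, an energy here is an electronic energy at B3LYP-D3(BJ)/def2-SVP in the gas phase, and a barrier is counted from the complex of the two partners. On the electronic descriptors, the charges are IAO charges and the bond orders are of Wiberg's kind, in the IAO basis.

The place to start is the reactant end of the path, and the things to look at there are the two contacts that will become ring bonds: at 1% of the stretch of the path in which the bonds change the electronic energy at B3LYP-D3(BJ)/def2-SVP in the gas phase is 6.2 kcal/mol above the complex of the two partners, with C4-C2 at 2.62 Å (bond order 0.06), N1-C5 at 2.72 Å (0.05).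

The next thing to look at is the top of the energy profile, again through the same two contacts. On its location, the transition state lies at 29% of the stretch of the path in which the bonds change. In the optimised saddle-point structure, at 29% of the stretch of the path in which the bonds change the electronic energy at B3LYP-D3(BJ)/def2-SVP in the gas phase is 10.5 kcal/mol above the complex of the two partners, with C4-C2 at 2.17 Å (bond order 0.30), N1-C5 at 2.50 Å (0.18).

The height of this point is the path's own barrier, so that the calculation yields a barrier in electronic energy above the complex of the two partners at B3LYP-D3(BJ)/def2-SVP in the gas phase that comes to 10.5 kcal/mol. A single-point energy on the same geometries provides the second estimate, a barrier in electronic energy above the complex of the two partners at ωB97M-V/def2-TZVP//B3LYP-D3(BJ)/def2-SVP in the gas phase that comes to 14.1 kcal/mol. These two values are what is available for this case, and no free energy or rate is attached to them.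

There remains the question of sequence. It is settled over the whole stretch of the path, by where each new bond passes its midpoint. For the carbon-carbon contact, C4-C2 reaches half of its change at 39% of the stretch of the path in which the bonds change. For the nitrogen-carbon contact, N1-C5 reaches half of its change at 60% of that stretch. As to the sequence of the two ring closures, along the path N1-C5 lags behind C4-C2.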